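`O=[N+:3]([O-])[C@@:9](c1ccco1)(C1CC1)[C:6](=[O:1])[O-:8]`

Student: What exactly does "the barrier" of this step mean, when one saddle point can be quoted as several numbers?

Tutor: Let us start from the structures. The carbon C9 carries four groups: the nitro group through N3, a furan ring, a cyclopropyl ring and the carboxylate carbon C6, which holds O1 and O8. The reaction as drawn is `O=[N+:3]([O-])[C@@:9](c1ccco1)(C1CC1)[C:6](=[O:1])[O-:8]>>[O:1]=[C:6]=[O:8].[O-][N+:3]([O-])=[C:9](c1ccco1)C1CC1`. As drawn, from left to right, this step is a loss of carbon dioxide from a nitroacetate anion. One bond breaks, C6-C9, and none forms. C6 leaves with O1 and O8 as carbon dioxide, while C6-O8 and C9-N3 rise to double bonds and the nitro group's N=O drops to a single bond. What remains is an anion with the furan and cyclopropyl rings still on C9.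

Now take the reasoning of someone looking only at these drawings. The forecaster reasoned that the electron pair of C6-C9 would stay on C9 and spread onto the nitro oxygens. It expected a real climb all the same, because that bond should be strong and charge would have to move before the nitro group could help. Carbon dioxide and the delocalized anion should be very stable, so the step was expected to run downhill. The carboxylate should be quite stable too, which would temper that descent.

To put a height on the climb, we first need a convention. Unless something else is named, barriers are counted from the reactant at its lowest located minimum and given in electronic energy, in a conductor-like polarizable continuum model of water, at ωB97M-V/def2-TZVP//B3LYP-D3(BJ)/ma-def2-SVP (with p functions on hydrogen); the geometries were optimised in that medium too. On that footing, the calculation gives a barrier of 15.4 kcal/mol at ωB97M-V/def2-TZVP//B3LYP-D3(BJ)/ma-def2-SVP (with p functions on hydrogen) in a conductor-like polarizable continuum model of water, in electronic energy, above the reactant at its lowest located minimum. On the height of this climb, the blind forecast of 22.0 kcal/mol for the barrier in electronic energy above the reactant at its lowest located minimum at ωB97M-V/def2-TZVP//B3LYP-D3(BJ)/ma-def2-SVP (with p functions on hydrogen) in a conductor-like polarizable continuum model of water was 6.6 kcal/mol too high.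

Next, keep the saddle point and change the kind of energy. Counting zero-point energy, the step shows a barrier of 13.8 kcal/mol at ωB97M-V/def2-TZVP//B3LYP-D3(BJ)/ma-def2-SVP (with p functions on hydrogen) in a conductor-like polarizable continuum model of water, in electronic energy with zero-point energy, above the reactant at its lowest located minimum. The enthalpy of activation is the enthalpy difference between the saddle point and the reactant, with zero-point and thermal energy added to the electronic energy of each. For that quantity, the step has a barrier of 14.0 kcal/mol at ωB97M-V/def2-TZVP//B3LYP-D3(BJ)/ma-def2-SVP (with p functions on hydrogen) in a conductor-like polarizable continuum model of water, in enthalpy, above the reactant at its lowest located minimum. Free energy enters with a barrier of 13.2 kcal/mol at ωB97M-V/def2-TZVP//B3LYP-D3(BJ)/ma-def2-SVP (with p functions on hydrogen) in a conductor-like polarizable continuum model of water, in free energy (harmonic, 1 atm), above the reactant at its lowest located minimum. The other standard state gives a barrier of 13.2 kcal/mol at ωB97M-V/def2-TZVP//B3LYP-D3(BJ)/ma-def2-SVP (with p functions on hydrogen) in a conductor-like polarizable continuum model of water, in free energy (harmonic, 1 M), above the reactant at its lowest located minimum. A separate treatment of the low modes yields a barrier of 13.5 kcal/mol at ωB97M-V/def2-TZVP//B3LYP-D3(BJ)/ma-def2-SVP (with p functions on hydrogen) in a conductor-like polarizable continuum model of water, in free energy (low modes after Grimme, 1 atm), above the reactant at its lowest located minimum. With the standard state changed once again, the step stands at a barrier of 13.5 kcal/mol at ωB97M-V/def2-TZVP//B3LYP-D3(BJ)/ma-def2-SVP (with p functions on hydrogen) in a conductor-like polarizable continuum model of water, in free energy (low modes after Grimme, 1 M), above the reactant at its lowest located minimum.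

Now hold the geometries fixed and vary the method. Level after level on the same structures (the saddle point and the minima on both sides, from B3LYP-D3(BJ)/ma-def2-SVP (with p functions on hydrogen)), the barrier in electronic energy above the reactant at its lowest located minimum in a conductor-like polarizable continuum model of water reads 11.0 kcal/mol at B3LYP-D3(BJ)/ma-def2-SVP (with p functions on hydrogen), 9.0 kcal/mol at B3LYP-D3(BJ)/def2-TZVP, 14.1 kcal/mol at ωB97X-D/def2-TZVP and 15.4 kcal/mol at ωB97M-V/def2-TZVP.

The surrounding medium comes next. Going from the gas phase to a conductor-like polarizable continuum model of water at B3LYP-D3(BJ)/ma-def2-SVP (with p functions on hydrogen), both on the geometries optimised in a conductor-like polarizable continuum model of water, in electronic energy, raises the barrier, counted from the reactant at its lowest located minimum, by 6.9 kcal/mol. Two further media complete the series: going from the gas phase to a conductor-like polarizable continuum model of dichloromethane at B3LYP-D3(BJ)/ma-def2-SVP (with p functions on hydrogen), both on the geometries optimised in a conductor-like polarizable continuum model of water, in electronic energy, raises the barrier, counted from the reactant at its lowest located minimum, by 6.2 kcal/mol, and going from the gas phase to a conductor-like polarizable continuum model of acetonitrile at B3LYP-D3(BJ)/ma-def2-SVP (with p functions on hydrogen), both on the geometries optimised in a conductor-like polarizable continuum model of water, in electronic energy, raises the barrier, counted from the reactant at its lowest located minimum, by 6.8 kcal/mol.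

That leaves the place where the step leads. The path closes with a reaction energy of 2.7 kcal/mol at ωB97M-V/def2-TZVP//B3LYP-D3(BJ)/ma-def2-SVP (with p functions on hydrogen) in a conductor-like polarizable continuum model of water, in electronic energy, between the minima at the two ends of the path. The geometry's own method gives a reaction energy of -0.7 kcal/mol at B3LYP-D3(BJ)/ma-def2-SVP (with p functions on hydrogen) in a conductor-like polarizable continuum model of water, in electronic energy, between the minima at the two ends of the path. The two sides also show a reaction energy of 8.1 kcal/mol at ωB97M-V/def2-TZVP//B3LYP-D3(BJ)/ma-def2-SVP (with p functions on hydrogen) in a conductor-like polarizable continuum model of water, in electronic energy, between the separate, relaxed molecules of the two sides. The blind forecast of -10.0 kcal/mol for the reaction energy in electronic energy between the separate, relaxed molecules of the two sides at ωB97M-V/def2-TZVP//B3LYP-D3(BJ)/ma-def2-SVP (with p functions on hydrogen) in a conductor-like polarizable continuum model of water was 18.1 kcal/mol too low.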